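`Cl[C:4]#[N+:7][O-:9].C[C:3](C)=[N:6]C(F)(F)F>>C[C:3]1(C)[O:9][N:7]=[C:4](Cl)[N:6]1C(F)(F)F`

`Cl[C:4]#[N+:7][O-:9].C[C:3](C)=[N:6]CC#N>>C[C:3]1(C)[O:9][N:7]=[C:4](Cl)[N:6]1CC#N`

The pair shown is made of two reactions of a single class: each time, from left to right as drawn, a 1,3-dipolar cycloaddition of a nitrile oxide to an imine.

The trifluoromethyl member and the cyanomethyl member both start from one and the same chlorinated nitrile oxide, `[O-:9][N+:7]#[C:4]Cl`. In it C4 carries chlorine, a triple bond joins C4 to N7, and N7 is joined to O9, with a positive charge on N7 and a negative charge on O9. The other molecule on the left-hand side is an imine with two methyl groups on C3 and a double bond between C3 and N6: `C[C:3](C)=[N:6]C(F)(F)F` in the trifluoromethyl member, `C[C:3](C)=[N:6]CC#N` in the cyanomethyl member. The right-hand side holds one molecule, `C[C:3]1(C)[O:9][N:7]=[C:4](Cl)[N:6]1C(F)(F)F` in the trifluoromethyl member and `C[C:3]1(C)[O:9][N:7]=[C:4](Cl)[N:6]1CC#N` in the cyanomethyl member, built on a five-membered ring of C3, O9, N7, C4 and N6. Two bonds form, C4-N6 and O9-C3. Each of two multiple bonds loses one bond: C4-N7 is drawn double on the right-hand side, and N6-C3 drops to a single bond. The charges on N7 and O9 are gone. The one changed group sits directly on N6, an atom whose bonds change, on both sides of the arrow: the trifluoromethyl group in the trifluoromethyl member, the cyanomethyl group in the cyanomethyl member. In the cyanomethyl group a methylene carbon is the atom bonded to N6, and the cyano group stands on that carbon.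

Neither the kind of energy nor the medium changes: each number is an electronic reaction energy in the gas phase; two reaction energies within 1.0 kcal/mol of each other are too close to call; otherwise the more negative one is named as the lower; both reaction energies are defined alike: the difference between the separate, relaxed molecules of the two sides, with the left-hand side subtracted; the structures of reactants and products were optimised once, at B3LYP-D3(BJ)/def2-SVP, and both levels use them.

Taken at M06-2X/def2-TZVP, the reaction energy is -48.1 kcal/mol in the trifluoromethyl member's case and -51.4 kcal/mol in the cyanomethyl member's, so that the cyanomethyl member lies 3.3 kcal/mol lower.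

At ωB97M-V/def2-TZVP the trifluoromethyl member shows a reaction energy of -51.4 kcal/mol, the cyanomethyl member one of -54.9 kcal/mol; the difference comes to 3.5 kcal/mol, and the lower value belongs to the cyanomethyl member.

The difference, the cyanomethyl member's reaction energy less the trifluoromethyl member's, is itself a reaction energy: that of a formal exchange, the cyanomethyl member's reaction run forwards and the trifluoromethyl member's run backwards.

Between M06-2X/def2-TZVP and ωB97M-V/def2-TZVP the shifts in reaction energy are -3.3 kcal/mol for the trifluoromethyl member, -3.5 kcal/mol for the cyanomethyl member; that takes the difference from -3.3 kcal/mol to -3.5 kcal/mol: a change of 0.2 kcal/mol.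

From 67 reactions of this class 81 pairs were formed and counted: a pair's difference changes by a median of 0.9 kcal/mol, against 2.7 kcal/mol for a reaction energy alone, both as sizes; in eight pairs out of ten the change is 1.3 kcal/mol or less; a lower member can be named at M06-2X/def2-TZVP in 66 pairs: at ωB97M-V/def2-TZVP the same member is lower in 59, the other in none, and the call is too close in 7; this pair is one of the pairs counted for the class.

Looking ahead to the next pair of this class, no correction is applied: the difference at M06-2X/def2-TZVP is taken over at ωB97M-V/def2-TZVP, and eight times out of ten that misses by 1.3 kcal/mol or less; of the 66 ranked pairs the ranking survives in 59; one reaction energy alone shifts by 2.7 kcal/mol in the median, at least double the 0.9 kcal/mol of a difference; the accuracy of either level is not what these counts test.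

For this pair the rule is off by 0.2 kcal/mol, a miss within the 1.3 kcal/mol that covers eight pairs in ten; and the cyanomethyl member keeps the lower reaction energy from M06-2X/def2-TZVP to ωB97M-V/def2-TZVP.

How often such an estimate holds was counted on some computed cases of the class; for further cases it may hold less often.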